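The question: a chlorinated four-membered ring ketone opens to a ketene, and the new alkene in the chain can come out as the Z-alkene or the E-alkene, so what are the two paths, how high is each barrier, and what can be said about their transition states?

Both paths start from the same ring, written `C[C:8]1=[C:1](C)[C@H:3](Cl)[C:2]1=O` for the Z-alkene path and `C[C:8]1=[C:1](C)[C@@H:3](Cl)[C:2]1=O` for the E-alkene path. The fork lies at C3, the carbon that bears the chlorine and a hydrogen, but not in its configuration: the two drawings are mirror images, and either enantiomer can take either path. The ring of the reactant has four atoms. C8 and C1 each carry a methyl group and share the ring double bond, and C2 is the carbonyl carbon.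

The Z-alkene path is `C[C:8]1=[C:1](C)[C@H:3](Cl)[C:2]1=O>>C[C:8](/[C:1](C)=[CH:3]\Cl)=[C:2]=O`, and the E-alkene path is `C[C:8]1=[C:1](C)[C@@H:3](Cl)[C:2]1=O>>C[C:8](/[C:1](C)=[CH:3]/Cl)=[C:2]=O`. The list of changing bonds is the same for both. C2-C3 breaks and the ring opens. C2-C8 rises to a double bond, which completes the ketene. C1-C3 rises to a double bond, and C8-C1 drops to a single bond. The paths differ in what comes out at C3: the Z-alkene `CC(=C=O)/C(C)=C\Cl` on one side of the fork, the E-alkene `CC(=C=O)/C(C)=C/Cl` on the other.

Three questions are open. How far has the breaking bond come at each transition state? What barrier does each path have? And what can be said about the two transition states side by side?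

The breaking bond C2-C3 is the one to watch, and its bond order is the measure: the bond orders are of Wiberg's kind, in the IAO basis, at B3LYP-D3(BJ)/def2-SVP. Take the opening toward the Z-alkene: C2-C3 has made 63% of its change in bond order at the Z-alkene transition state. Along the rival path, C2-C3 has made 60% of its change in bond order at the E-alkene transition state.

Next come the heights of the two saddle points. Unless something else is named, an energy here is an electronic energy at ωB97M-V/def2-TZVP on geometries from B3LYP-D3(BJ)/def2-SVP in the gas phase, and a barrier is counted from the reactant at its lowest located minimum. For the two barriers, going from the Z-alkene path to the E-alkene path lowers the barrier in electronic energy above the reactant at its lowest located minimum at ωB97M-V/def2-TZVP//B3LYP-D3(BJ)/def2-SVP in the gas phase by 9.5 kcal/mol, from 38.2 kcal/mol to 28.7 kcal/mol. The verdict on the fork follows from the calculation: the E-alkene path is favoured over the Z-alkene path, of the paths computed.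

What do the two transition states look like side by side? On the opening of the ring, the share of its change in bond order that C2-C3 has made at the Z-alkene transition state, 63%, and that at the E-alkene transition state, 60%, are about the same. As for their place along the reaction coordinate, the transition state is late in both paths.

Now the two sides of each reaction, taken as relaxed molecules. On the reaction energies, the reaction energy in electronic energy between the separate, relaxed molecules of the two sides at ωB97M-V/def2-TZVP//B3LYP-D3(BJ)/def2-SVP in the gas phase on the E-alkene path, 5.1 kcal/mol, is lower than that on the Z-alkene path, 6.8 kcal/mol.

A final look at the barriers of the two paths: the barrier in electronic energy above the reactant at its lowest located minimum at B3LYP-D3(BJ)/def2-SVP in the gas phase on the E-alkene path, 25.4 kcal/mol, is lower than that on the Z-alkene path, 35.5 kcal/mol.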